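In `CC[N:3](/[CH:7]=[N:5]/C1CCC1)[C:1](C)=O>>CC/[N:3]=[CH:7]/[N:5](C1CCC1)[C:1](C)=O`, which bonds have to change, and between which labelled atoms?

C1-N5 has to form and C1-N3 has to break. As drawn, from left to right, this step is a 1,3-shift of an acyl group between the two nitrogens of an amidine.

Take the reactant atom by atom. N3 has three single bonds: one to an ethyl group, one to C7 and one to C1. C1 is the carbonyl carbon of an acetyl group, so it carries a methyl group and a doubly bonded oxygen. C7 is a carbon with one hydrogen, joined to N3 by a single bond and to N5 by a double bond. N5 has two neighbours in the drawing, C7 and the ring carbon of a cyclobutyl group, a ring of four carbons. Both nitrogens are neutral, and the molecule has no formal charge anywhere.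

Between the two nitrogens the drawn bonds change as well: N3-C7 rises to a double bond and C7-N5 drops to a single bond. In the product, the acetyl group stands on N5, which now has three single bonds, to C1, to C7 and to the cyclobutyl ring, and N3 bears the ethyl group and its new double bond to C7.

Harmonic frequencies, geometries and energies all come from B3LYP-D3(BJ)/def2-SVP; an ideal gas, 1 atm, 298.15 K; both barriers are heights above the reactant at its lowest located minimum; throughout this class one molecule passes through the saddle point. Three terms lead from the electronic barrier to the free energy of activation: zero-point energy, thermal enthalpy, and minus the temperature times the entropy, each as a change. This step's barrier is 40.4 kcal/mol in electronic energy and 38.2 kcal/mol in free energy: a correction of -2.2 kcal/mol. Taken alone the entropy term amounts to -0.1 kcal/mol; with one molecule, translation is kept and rotation nearly so, and what changes is vibration. 86 steps counted for the class: a median correction of -1.4 kcal/mol, four in five between -2.3 kcal/mol and -0.7 kcal/mol; this step's correction lies inside that range. Taking 1.4 kcal/mol off the electronic barrier of each of these steps gave the one in free energy to within 0.9 kcal/mol in at least four cases in five: the margin to keep. For this step the median correction gives 39.0 kcal/mol, the computed barrier 38.2 kcal/mol: a gap of 0.8 kcal/mol, inside the margin.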